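`COC[C-:1]([CH:5]=[CH2:4])[N+:7]#[C:6]C>>COC[C:1]1=[CH:5][CH2:4][C:6](C)=[N:7]1`

`CO[C-:1]([CH:5]=[CH2:4])[N+:7]#[C:6]C>>CO[C:1]1=[CH:5][CH2:4][C:6](C)=[N:7]1`

Read from left to right, both reactions drawn here are of one class: each is a 1,5-electrocyclisation of a C-vinyl nitrile ylide.

Same in both: C1 carries the formal negative charge and N7 the formal positive one. C1 is bonded to N7 and to C5, C5 is double-bonded to the methylene end C4, and N7 is triple-bonded to C6, which bears a methyl group. The one new bond is C6-C4, and no bond breaks as drawn. C1-C5 rises to a double bond and C5-C4 drops to a single bond. C6-N7 is drawn triple on the left and double on the right. The one change is the group on C1: the methoxymethyl member has a methoxymethyl group there, joined through its methylene carbon, and the methoxy member has a methoxy group, joined through oxygen. C1 itself is neither end of the new bond; one atom lies between it and each end. Each product is a neutral five-membered ring holding one nitrogen. In it N7 is double-bonded to C6, and the group stays on C1.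

Electronic energy and the level B3LYP-D3(BJ)/def2-SVP hold for every barrier here; no lower barrier is named where the two lie within 1.0 kcal/mol; the geometries come from the gas phase for both media; a barrier means, for both members, the height above the reactant at its lowest located minimum.

In the gas phase the calculation gives 13.9 kcal/mol for the methoxymethyl member and 10.1 kcal/mol for the methoxy member: the two lie 3.8 kcal/mol apart, and the methoxy member has the lower barrier.

For the methoxymethyl member the barrier in a conductor-like polarizable continuum model of toluene is 13.5 kcal/mol, for the methoxy member it is 10.0 kcal/mol; the gap is 3.5 kcal/mol, and the lower barrier is the methoxy member's.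

With the change of medium the methoxymethyl member's barrier moves by -0.4 kcal/mol and the methoxy member's by -0.1 kcal/mol; taken as the methoxy member's barrier less the methoxymethyl member's, the gap is -3.8 kcal/mol in the gas phase and -3.5 kcal/mol in the conductor-like model of toluene, a move of 0.3 kcal/mol.

Across 112 counted pairs of 98 reactions in this class, the median size of a barrier's move is 0.1 kcal/mol, that of a gap's move 0.1 kcal/mol; 0.3 kcal/mol or less holds for eight of ten gaps; 57 of the pairs have a gap that is called in the gas phase: in the conductor-like model of toluene the order is kept in 53 of these, turned round in none and too close to call in 4; the count holds this pair too.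

Where a further pair of the class comes in, the gap in the gas phase carries over to the conductor-like model of toluene as it is, within 0.3 kcal/mol in eight cases of ten; against a gap's 0.1 kcal/mol, a barrier's own median move is 0.1 kcal/mol: no more; what is counted is how the change of medium carries through a pair, not the error of the continuum model.

This pair's gap moves by 0.3 kcal/mol, within the 0.3 kcal/mol that eight of ten keep; the pair's order holds: the methoxy member has the lower barrier in the gas phase and in the conductor-like model of toluene.

How often such an estimate holds was counted on some computed cases of the class; for further cases it may hold less often.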